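What is the barrier of this step in two kinds of calculation on one set of geometries, how does it stand among the steps of its class, and what allowance applies to a next step of that class?

The reactant `C[c:6]1[n:8][n:2](-c2cccc(-c3ccncc3)c2)[c:3](=O)[o:5]1` carries a methyl group on C6 and, on N2, a phenyl ring that holds a pyridine ring at its meta position. The pyridine ring is attached through the carbon opposite its nitrogen. The step as drawn is `C[c:6]1[n:8][n:2](-c2cccc(-c3ccncc3)c2)[c:3](=O)[o:5]1>>C[C:6]#[N+:8][N-:2]c1cccc(-c2ccncc2)c1.O=[C:3]=[O:5]`. As drawn, from left to right, this step is a loss of carbon dioxide from a 1,3,4-oxadiazol-2(3H)-one to a nitrile imine.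

The ring of the reactant has five atoms, in the order C6, N8, N2, C3, O5, and O5 is bonded back to C6. C6 is bonded to the methyl group, to O5 and, by a double bond, to N8. C3 stands between N2 and O5 and bears a carbonyl oxygen outside the ring. N2 bears the aryl group and no hydrogen, and N8 bears no substituent.

Two ring bonds break: C6-O5 and N2-C3. The ring opens into two molecules. C3, O5 and the carbonyl oxygen make up `O=[C:3]=[O:5]`, where C3-O5 rises to a double bond and C3 bears two double bonds to oxygen. The other atoms of the ring make up `C[C:6]#[N+:8][N-:2]c1cccc(-c2ccncc2)c1`. There C6-N8 rises to a triple bond, C6 keeps its methyl group, N8 bears a formal positive charge, and N2 bears a formal negative charge beside its aryl group. The link between N8 and N2 is drawn as a single bond on both sides.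

Barriers from the reactant at its lowest located minimum, in electronic energy, in the gas phase, on geometries optimised at B3LYP-D3(BJ)/def2-SVP. This step's barrier reads 53.8 kcal/mol at B3LYP-D3(BJ)/def2-SVP and 59.2 kcal/mol at ωB97M-V/def2-TZVP, a move by +5.4 kcal/mol. In its class, 54 steps computed alike, the same change comes to +5.6 kcal/mol in the median and to between +5.1 kcal/mol and +6.7 kcal/mol in eight of ten: this step lies inside that span. A next step of this class computed alike: its barrier at B3LYP-D3(BJ)/def2-SVP plus the class's median, give or take 1.1 kcal/mol, is what to expect at ωB97M-V/def2-TZVP: it held in eight of ten or more of these steps. On this step itself 53.8 kcal/mol with the median added gives 59.4 kcal/mol, 0.2 kcal/mol from the 59.2 kcal/mol at ωB97M-V/def2-TZVP: within that allowance; without the median added the miss is 5.4 kcal/mol; this step is itself among the 54 steps counted.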